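The forecaster saw the drawn structures, the bonds that change, and the level and medium of the calculation; the numbers of the calculation stayed hidden. The step as drawn is `O=[S@:4]1[CH2:3][CH:9]=[CH:8][C@H:7](c2ccc(Cl)cc2)[O:5]1>>O=[S:4]=[O:5].Clc1ccc(/[CH:7]=[CH:8]/[CH:9]=[CH2:3])cc1`. As drawn, from left to right, this step is a retro-hetero-Diels-Alder loss of sulfur dioxide from a sultine to a diene.

The reactant is a six-membered ring made of S4, C3, C9, C8, C7 and O5. Sulfur S4 also carries an exocyclic oxygen, and C7 carries the para-chlorophenyl group. Reading across the arrow, C3-S4 and C7-O5 break. C3-C9 and C8-C7 rise to double bonds, C9-C8 drops to a single bond, and O5-S4 rises to a double bond.

From these structures the forecaster pictured one concerted ring opening. The forecaster judged the carbon-sulfur bond to be long and weak, and it expected that bond to stretch far before the transition state. The carbon-oxygen bond was thought to be shorter and stronger. The forecaster reasoned that the para-chlorophenyl group on C7 would delocalize the positive charge building there, and that this would carry the C7-O5 cleavage further along. The forecaster argued that the release of a stable small molecule and the formation of a conjugated aryl diene would drive the step, and it thought that the aryl ring would lower the barrier by stabilizing the transition state. The forecaster concluded that the transition state would be central, since both bonds should be partly broken there.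

Start with the sulfur end of the ring: the optimised reactant has C3-S4 at 1.85 Å at the reactant end of the path, and the saddle point has C3-S4 at 2.17 Å at the transition state. The forecast of 2.50 Å for C3-S4 is 0.33 Å longer than the calculated value. At the oxygen end, the calculation has C7-O5 at 1.44 Å at the reactant end of the path, and the saddle point has C7-O5 at 1.97 Å at the transition state. The forecast of 2.15 Å for C7-O5 is 0.18 Å longer than the calculated value.

How far have the bonds come at that point? Bond orders are Wiberg bond orders in the IAO basis and charges are IAO charges, at B3LYP-D3(BJ)/def2-SVP. The two breaking bonds show a C3-S4 bond order of 0.51 at the transition state and a C7-O5 bond order of 0.39. The carbon framework of the ring carries a C3-C9 bond order of 1.30, a C8-C7 bond order of 1.29 and a C9-C8 bond order of 1.55, while the sulfur-oxygen bond inside the ring has an O5-S4 bond order of 1.07. C3-S4 stands at 42% of its change in bond order, and C7-O5 stands at 58% of its change in bond order. At the transition state, C7-O5 is further along than C3-S4. The saddle point has a synchronicity of 0.84 at the transition state. The two breaking bonds have made 50% of their change in bond order on average at the transition state. The blind forecast that the transition state would be central holds: the saddle point is central.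

The energy of the step remains. Unless something else is named, an energy here is an electronic energy at ωB97M-V/def2-TZVP on geometries from B3LYP-D3(BJ)/def2-SVP in the gas phase, and a barrier is counted from the minimum at the reactant end of the path. For the whole step, the calculation gives a 4.8 kcal/mol reaction energy in electronic energy between the minima at the two ends of the path at ωB97M-V/def2-TZVP//B3LYP-D3(BJ)/def2-SVP in the gas phase. The climb to the saddle point comes out as a 21.1 kcal/mol barrier in electronic energy above the minimum at the reactant end of the path at ωB97M-V/def2-TZVP//B3LYP-D3(BJ)/def2-SVP in the gas phase. The blind forecast of 22.0 kcal/mol for the barrier in electronic energy above the minimum at the reactant end of the path at ωB97M-V/def2-TZVP//B3LYP-D3(BJ)/def2-SVP in the gas phase lies 0.9 kcal/mol over the calculated value and counts as a hit.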